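`O=[S@@:5](c1ccccc1)[O:9][CH2:6][C:1]#[C:3]C1CC1`

The bonds to be made and broken, C3-S5 and C6-O9, belong to the reaction `O=[S@@:5](c1ccccc1)[O:9][CH2:6][C:1]#[C:3]C1CC1>>O=[S@@:5](c1ccccc1)(=[O:9])[C:3](C1CC1)=[C:1]=[CH2:6]`. The step drawn here, read from left to right, is a [2,3] rearrangement of a propargyl sulfinate to an allenyl sulfone.

The reactant is a sulfinate ester: S5 carries a phenyl ring, an unlabelled oxygen joined by a double bond, and O9 joined by a single bond, and S5 is drawn with a defined configuration. O9 links S5 to the methylene carbon C6, which carries two hydrogens and is bonded to C1. C1 and C3 are the two ends of the triple bond. C1 carries no hydrogen, and C3 carries a cyclopropyl group, a three-membered carbon ring. Read along the chain, S5, O9, C6, C1 and C3 are five consecutive atoms, and the reacting atoms form a ring of five at the transition state. C3-S5 forms between the two ends of that chain, and C6-O9 breaks in the same step.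

The product is an allene that bears a sulfone group. S5 is bonded there to the phenyl ring, to C3 and to two oxygens, one of them O9, and O9-S5 rises to a double bond. C3 carries the cyclopropyl group beside S5. C1-C6 rises to a double bond, and C3-C1, triple in the reactant, is drawn double. C1 is the central carbon of the allene, bonded to C3 and C6 alone, and C6 is its terminal methylene group.

Only the level of the energy changes: the geometries are those of B3LYP-D3(BJ)/def2-SVP; all energies are electronic energies in the gas phase; reaction energies are differences between the reactant and the product, each at its lowest located minimum. This step's reaction energy is -10.2 kcal/mol at M06-2X/def2-TZVP and -13.6 kcal/mol at ωB97M-V/def2-TZVP; the shift is -3.4 kcal/mol. Among the 78 steps counted for this class, the shift has its median at -3.1 kcal/mol; -3.6 kcal/mol to -2.5 kcal/mol holds eight of ten; among those counted, this step lies inside that span. Given a further step of the class, take 3.1 kcal/mol off its reaction energy at M06-2X/def2-TZVP to estimate the one at ωB97M-V/def2-TZVP, with a margin of 0.6 kcal/mol (how far the span above reaches from its median); it is the shift's spread that the margin measures: how near either level comes to the true value is another matter. For this step the rule yields -10.2 kcal/mol less 3.1 kcal/mol, that is -13.3 kcal/mol; at ωB97M-V/def2-TZVP the calculation gives -13.6 kcal/mol, 0.3 kcal/mol away, inside the margin.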